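`O=[C:3]=[CH:2]F.CC(C)(C)OC[CH:6]=[O:5]`

Two bonds have to be made, C2-C6 and C3-O5, and no bond breaks outright: C2-C3 drops to a single bond and C6-O5 drops to a single bond. One partner is `O=[C:3]=[CH:2]F`, with the fluorine on C2 and with C3 as the central carbon of its two cumulated double bonds. The other is the aldehyde `CC(C)(C)OC[CH:6]=[O:5]`, whose carbonyl carbon C6 bears a methylene group linked through oxygen to a tert-butyl group. In the product `CC(C)(C)OC[C@@H:6]1[O:5][C:3](=O)[C@H:2]1F`, C2, C3, O5 and C6 stand in a four-membered ring; the fluorine remains on C2, the ether chain remains on C6, and C3 keeps its other oxygen as a carbonyl group.

The saddle point of this step and the minima on both sides were optimised at B3LYP-D3(BJ)/def2-SVP. Every other level enters as a single point on those geometries. How high is the barrier of this step? How far does its value differ from level to level, with the geometries left as they are? And what reaction energy belongs to each level? Barriers are counted from the separated molecules; unless something else is named they are given in electronic energy, in the gas phase, at B3LYP-D3(BJ)/def2-SVP.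

The shifts come before the barriers themselves, and the dispersion term of the geometry's own level is the place to begin: at B3LYP-D3(BJ)/def2-SVP, in electronic energy, the D3(BJ) dispersion term lowers the barrier, counted from the separated molecules, by 4.2 kcal/mol. Two of the remaining levels share a basis set, and they come next. Set against B3LYP-D3(BJ)/def2-SVP, M06-2X/6-311+G(d,p)//B3LYP-D3(BJ)/def2-SVP raises the barrier, counted from the separated molecules, by 5.5 kcal/mol, both in electronic energy in the gas phase. Set against B3LYP-D3(BJ)/def2-SVP, ωB97X-D/6-311+G(d,p)//B3LYP-D3(BJ)/def2-SVP raises the barrier, counted from the separated molecules, by 5.3 kcal/mol, both in electronic energy in the gas phase. The final level has a functional and a basis set of its own. Set against B3LYP-D3(BJ)/def2-SVP, ωB97M-V/def2-TZVP//B3LYP-D3(BJ)/def2-SVP raises the barrier, counted from the separated molecules, by 4.2 kcal/mol, both in electronic energy in the gas phase.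

Now the barriers, in the same order of levels. The reference for all these shifts is a 7.3 kcal/mol barrier in electronic energy above the separated molecules at B3LYP-D3(BJ)/def2-SVP in the gas phase. The form of that level with the dispersion term left out gives an 11.5 kcal/mol barrier in electronic energy above the separated molecules at B3LYP/def2-SVP//B3LYP-D3(BJ)/def2-SVP in the gas phase. The first of the two levels with the shared basis set gives a 12.9 kcal/mol barrier in electronic energy above the separated molecules at M06-2X/6-311+G(d,p)//B3LYP-D3(BJ)/def2-SVP in the gas phase. The second of them gives a 12.7 kcal/mol barrier in electronic energy above the separated molecules at ωB97X-D/6-311+G(d,p)//B3LYP-D3(BJ)/def2-SVP in the gas phase. For the final level the calculation finds an 11.5 kcal/mol barrier in electronic energy above the separated molecules at ωB97M-V/def2-TZVP//B3LYP-D3(BJ)/def2-SVP in the gas phase.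

The reaction energies take the same order, from the aldehyde and its partner to the four-membered ring of the product. The reference level has a reaction energy of -47.6 kcal/mol in electronic energy between the separate, relaxed molecules of the two sides at B3LYP-D3(BJ)/def2-SVP in the gas phase. Its form with the dispersion term left out has a reaction energy of -43.5 kcal/mol in electronic energy between the separate, relaxed molecules of the two sides at B3LYP/def2-SVP//B3LYP-D3(BJ)/def2-SVP in the gas phase. The pair with the shared basis set opens with a reaction energy of -46.9 kcal/mol in electronic energy between the separate, relaxed molecules of the two sides at M06-2X/6-311+G(d,p)//B3LYP-D3(BJ)/def2-SVP in the gas phase. Its second member has a reaction energy of -47.2 kcal/mol in electronic energy between the separate, relaxed molecules of the two sides at ωB97X-D/6-311+G(d,p)//B3LYP-D3(BJ)/def2-SVP in the gas phase. The final level closes the series with a reaction energy of -48.0 kcal/mol in electronic energy between the separate, relaxed molecules of the two sides at ωB97M-V/def2-TZVP//B3LYP-D3(BJ)/def2-SVP in the gas phase.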